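A: Let us begin with what the forecaster could see. It had the drawn ether `N#C[CH2:6][O:8][CH2:5][C:1]#[N:3]`, the two fragments `C=C=N` and `N#CC=O`, the list of bonds that change, and the method. It had no energy, no distance and no bond order of the calculation.

B: What do the structures alone say?

A: O8 joins two methylene carbons, C6 and C5, and each of these carries a cyano group. H6 sits on C6. In the products the former H6 sits on N3, so N3-H6 forms and C6-H6 breaks. O8-C5 breaks as well, which cuts the molecule in two.

B: And the ring?

A: Count it: H6, C6, O8, C5, C1, N3, and back to H6. The reacting atoms form a ring of six. C6-O8 rises to a double bond in the aldehyde fragment. C5-C1 rises to a double bond in the cumulated fragment.

B: How did the forecaster argue toward a barrier?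

A: The forecaster judged the cyano nitrogen to be a poor place for a hydrogen to land. It reasoned that taking up H6 would cost the triple bond, and that the cumulated product would gain no special stabilization in return. It expected some help from the cyano group on C6, which should make H6 easier to give up, and from the lone pair on O8 as the carbonyl group forms. The forecaster held that the weak acceptor and the strong carbon-oxygen single bond would outweigh that help. Its guess for the barrier should be read in that light.

B: And the look of the transition state?

A: The forecaster assumed an endothermic step, so it expected a transition state that resembles the products. H6 should then sit close to N3, stretched beyond a normal bond to nitrogen. The ether bond should be stretched toward cleavage, and the forecaster pictured the cumulated fragment as partly made.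

B: Now the calculation. Geometry before energy, please.

A: The calculation gives N3-H6 at 1.20 Å and C6-H6 at 1.50 Å and O8-C5 at 1.90 Å at the transition state. For the scale of these lengths, the ether bond starts from an O8-C5 distance of 1.41 Å at the reactant end of the path, and the bond to carbon from a C6-H6 distance of 1.11 Å. The new bond to nitrogen ends as an N3-H6 distance of 1.02 Å at the product end of the path.

B: Lengths are one yardstick. What about bond orders?

A: A word on definitions: the bond orders are of Wiberg's kind, in the IAO basis and the charges are IAO charges, at B3LYP-D3(BJ)/def2-SVP. On that footing the calculation finds N3-H6 with a bond order of 0.55 at the transition state, C6-H6 with a bond order of 0.32 and O8-C5 with a bond order of 0.46.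

B: How do the two breaking bonds stand against each other in that count?

A: According to the calculation, the bond order of C6-H6 at the transition state, 0.32, is smaller than that of O8-C5, 0.46. As an average over the ring's main events, the three forming and breaking bonds have made 60% of their change in bond order on average at the transition state.

B: Is there any stop on the way, an intermediate?

A: By the calculation, the path runs in one stage. As for timing, along the path N3-H6 and O8-C5 change together.

B: Does H6 travel with much charge?

A: The calculation puts a charge of 0.16 e on H6 at the reactant end of the path and a charge of 0.21 e on H6 at the transition state.

B: Then the energies. State the convention.

A: Here the level is ωB97M-V/def2-TZVP//B3LYP-D3(BJ)/def2-SVP in the gas phase and the energies are given in electronic energy, unless something else is named; a barrier is counted from the minimum at the reactant end of the path. The calculation gives a barrier of 64.0 kcal/mol in electronic energy above the minimum at the reactant end of the path at ωB97M-V/def2-TZVP//B3LYP-D3(BJ)/def2-SVP in the gas phase. For the whole step it gives a reaction energy of 26.0 kcal/mol in electronic energy between the minima at the two ends of the path at ωB97M-V/def2-TZVP//B3LYP-D3(BJ)/def2-SVP in the gas phase.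

B: Go through the guesses one at a time. The height?

A: On the height, the blind forecast of 52.0 kcal/mol for the barrier in electronic energy above the minimum at the reactant end of the path at ωB97M-V/def2-TZVP//B3LYP-D3(BJ)/def2-SVP in the gas phase came out 12.0 kcal/mol too low.

B: The place of the saddle point on the path?

A: On that, the blind forecast that the transition state would be late holds: the transition state is late.

B: The bond to nitrogen?

A: There the blind forecast of 1.22 Å for N3-H6 at the transition state came out 0.02 Å too long, which counts as a hit.

B: And the ether bond?

A: For that one, the forecast of 2.05 Å for O8-C5 came out 0.15 Å too long, which counts as a hit.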